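The forecaster had this drawing and the names of the bonds that change: `N(c1sc2ccc(cc2n1)OC)C(=O)C[N:8]1CCNCCC1.[Br:5][CH2:2]C=C>>C=C[CH2:2][N@@+:8]1(CC(=O)Nc2nc3cc(OC)ccc3s2)CCCNCC1.[Br-:5]`. It had no number from any calculation.

In kind, the step is a halide displacement at carbon by a tertiary amine.

In the reactants, C2 carries Br5 and N8 is a neutral ring nitrogen. In the products, N8 bears a positive charge and Br5 is bromide. The substrate also has a second ring nitrogen with a hydrogen on it, and an amide side chain on N8.

The forecaster reasoned that C2 would be open to attack and that the vinyl group beside it would ease the transition state. It thought bromide a good leaving group. The groups around N8 should resist somewhat, and the nearby carbonyl group should take a little from its basicity. The forecaster argued that the amide hydrogen could reach the departing bromide and that such a contact should ease the growing negative charge substantially. It reasoned that bringing two molecules together and freezing the side chain should add a further cost in free energy.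

The forecaster reasoned that separating charge should be costly here, and it pictured a late transition state. It expected the bromide to stand well out at that point. The lateness should draw N8-C2 in, and the groups around N8 should hold it back a little.

Both geometries and energies were produced by a neural network potential named OrbMol v2. The scale is gas-phase free energy (low modes treated after Grimme, at 298 K and 1 atm), from the separated molecules, except where stated.

For the height of this step, the computation gives a barrier of 41.9 kcal/mol. The blind forecast of 23.0 kcal/mol for the barrier came out 18.9 kcal/mol too low. The path began from one initial conformer.

Now the saddle point itself. GFN2-xTB provided both the charges and the Wiberg bond orders. This structure carries an N8-C2 bond order of 0.36 in the transition state and a C2-Br5 bond order of 0.44. The atoms at the reacting carbon stand at an angle N8-C2-Br5 of 155° at the saddle.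

Next come the distances. The reactant side shows a C2-Br5 length of 1.96 Å at the start of the path, and the saddle point has C2-Br5 at 2.56 Å at the saddle. The forecast of 2.50 Å for C2-Br5 lay 0.06 Å too short.

On the nitrogen side, the product has N8-C2 measuring 1.53 Å at the path's product end, and the saddle point has N8-C2 measuring 1.98 Å in the transition structure. The forecast of 2.08 Å for N8-C2 was 0.10 Å too long. The potential was fitted to ωB97M-V/def2-TZVPD.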